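`[Cu:5]<-1(<-[CH:4](CO/N=C(/C(NCC2=NO[C@H](C(C)(C)C)C2)=O)CC)=[CH2:1]1)(<-[P:3](C(C)(C)C)(C(C)(C)C)C(C)(C)C)[B:2]1OCCO1`

Your organic partner is a terminal alkene, and it sits side-on on copper, held at Cu5 through C4 and C1. Here is the step: `[Cu:5]<-1(<-[CH:4](CO/N=C(/C(NCC2=NO[C@H](C(C)(C)C)C2)=O)CC)=[CH2:1]1)(<-[P:3](C(C)(C)C)(C(C)(C)C)C(C)(C)C)[B:2]1OCCO1>>[Cu:5](<-[P:3](C(C)(C)C)(C(C)(C)C)C(C)(C)C)[C@@H:4](CO/N=C(\CC)C(NCC1=NO[C@@H](C1)C(C)(C)C)=O)[CH2:1][B:2]1OCCO1`

C1 is the bare methylene end of that alkene. C4 carries the side chain: an oxime ether with an ethyl group and an amide, ending in a five-membered isoxazoline ring that bears a tert-butyl group. The step is the shift of a boryl group from copper to the end carbon of a bound alkene. What else sits on the metal? The ligands of Cu5 at the start include tri-tert-butylphosphine and a boryl group. The boron B2 lies in a five-membered ring with two oxygens and an ethylene bridge.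

Which atoms move? In the drawing C1-B2 forms while Cu5-B2 and Cu5-C1 break. Now follow the end of the drawing: C4 holds Cu5, C1 and the side chain and has become a stereocentre, C1 is a methylene carrying the boryl ring, and P3 stays on Cu5.

What does the drawing leave open? Could boron go to C4 instead? The direction of addition was set by the drawing and not found by the calculation, and the direction with Cu5 on C1 is not told here. Could the oxime ether or the isoxazoline react in place of the alkene? No other reactive group of the molecule was examined. Which spin state do you take? All three points were computed with paired spins, as a singlet. Both geometries and energies rest on a neural network potential, OrbMol v2; OrbMol v2 was fitted to ωB97M-V/def2-TZVPD, and a small network trained at that level on like steps corrected geometries and energies alike.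

Now read the shape as one carbon changing partners. How firmly does copper still hold boron on the way up? At the outset Cu5-B2 is 2.03 Å, at the top 2.05 Å. What happens to its grip on C1? Cu5-C1 runs from 2.03 Å through 1.99 Å at the top to 2.89 Å. And the alkene bond itself? C4-C1 stands at 1.47 Å at the top, against 1.39 Å at the outset and 1.55 Å at the finish. Does C4 tighten its hold on the metal? Cu5-C4 is 2.12 Å at the outset, 2.02 Å at the top and 1.97 Å at the finish. What does the phosphine do meanwhile? Cu5-P3 moves from 2.29 Å through 2.21 Å at the top to 2.24 Å. And the new bond? At the finish C1-B2 stands at 1.56 Å; the saddle-point length of C1-B2 is left out, as the method fixes it less well.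

Turn last to the energies. The scale is gas-phase electronic energy, from the first minimum. The step climbs over an activation barrier of 7.2 kcal/mol. The barrier is that of a single starting conformer. The end lies 27.9 kcal/mol below the start. This is a single step of the cycle, from a complex treated as already formed.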